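What does `COc1ccccc1[C@H:6]([F:5])[CH2:3][SiH2:4]C>>COc1ccccc1[CH:6]=[CH2:3].C[SiH2:4][F:5]` do, and how high is the barrier it has to cross?

On seeing the structures, the forecaster pictured the fluorine on C6 swinging over toward silicon. As drawn, from left to right, this step is a four-centre beta-elimination of a 2-substituted ethylsilane. Read the drawing with me: C6 carries the fluorine and the aryl ring with its ortho methoxy group, C3 links C6 to silicon, and Si4 carries a methyl group. Si4-F5 forms, C6-F5 and Si4-C3 break, and C3-C6 rises to a double bond.

The forecaster reasoned that silicon would accept a fifth contact from a small electronegative atom, and that fluorine could begin bonding to silicon before much of C6-F5 was lost. It expected the ring to stabilise the benzylic cationic character developing on C6 as that bond stretched. The forecaster concluded that both effects would bring the barrier well below what a thermal elimination of an unactivated alkyl fluoride would need. The forecaster expected a central transition state. C6-F5 should stretch appreciably at that point, since fluorine would have to reach silicon. The forecaster thought Si4-C3 would stretch less, since its cleavage would trail that of C6-F5 as the new silicon-fluorine contact developed.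

Now let us go to the optimised structures and take one bond at a time. The carbon side of the molecule shows C6-F5 at 1.40 Å at the reactant end of the path and C6-F5 at 1.93 Å at the transition state. The forecast of 1.95 Å for C6-F5 proved 0.02 Å too long, which counts as a hit. The silicon side of the molecule has Si4-C3 at 1.90 Å at the reactant end of the path and Si4-C3 at 2.06 Å at the transition state. The forecast of 2.15 Å for Si4-C3 proved 0.09 Å too long, which counts as a hit. The new contact to fluorine comes in with Si4-F5 at 1.91 Å, and the structure beyond it has Si4-F5 at 1.64 Å at the product end of the path.

Distances are one measure, and electrons give us another. Charges are IAO charges and bond orders are Wiberg bond orders in the IAO basis, at B3LYP-D3(BJ)/def2-SVP. The transition state carries a bond order of 0.30 for C6-F5 at the transition state, a bond order of 0.59 for Si4-C3 and a bond order of 0.32 for Si4-F5. The bond between the two carbons stands with a bond order of 1.26 for C3-C6. Next come the two atoms that end up joined to each other. Fluorine carries a charge of -0.33 e on F5 at the reactant end of the path and a charge of -0.52 e on F5 at the transition state. Silicon carries a charge of 0.80 e on Si4 at the reactant end of the path and a charge of 0.94 e on Si4 at the transition state.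

Now put each bond on its own scale, running from reactant to product. C6-F5 has covered 65% of the way to its product bond order, while Si4-C3 has covered 34% of the way to its product bond order. Si4-F5 has covered 46% of the way to its product bond order, and on average the three forming and breaking bonds stand at 49% of their change in bond order. The step has a synchronicity of 0.83 at the transition state. The blind forecast that the transition state would be central holds: the transition state is central. The path has a single stage.

That brings us to the energy, the part you asked about. Unless something else is named, an energy here is a free energy (harmonic, 1 M) at ωB97M-V/def2-TZVP on geometries from B3LYP-D3(BJ)/def2-SVP in the gas phase and a barrier is counted from the minimum at the reactant end of the path. For the whole step the calculation gives a -26.4 kcal/mol reaction energy in free energy (harmonic, 1 M) between the minima at the two ends of the path at ωB97M-V/def2-TZVP//B3LYP-D3(BJ)/def2-SVP in the gas phase. How high is the climb? Level after level on the same structures (the saddle point and the minima on both sides, from B3LYP-D3(BJ)/def2-SVP), the barrier in free energy (harmonic, 1 M) above the minimum at the reactant end of the path in the gas phase reads 27.2 kcal/mol at B3LYP-D3(BJ)/def2-SVP, 27.7 kcal/mol at B3LYP/6-31G(d), 26.1 kcal/mol at B3LYP-D3(BJ)/6-31G(d), 29.0 kcal/mol at ωB97X-D/def2-TZVP and 26.7 kcal/mol at ωB97M-V/def2-TZVP. The blind forecast of 28.0 kcal/mol for the barrier in free energy (harmonic, 1 M) above the minimum at the reactant end of the path at ωB97M-V/def2-TZVP//B3LYP-D3(BJ)/def2-SVP in the gas phase proved 1.3 kcal/mol too high, which counts as a hit.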